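`CC(=O)[C:4](C)=[N+:9]=[N-:5].[CH2:7]=[CH2:2]`

An acetyl group and a methyl group sit on C4, the diazo carbon of `CC(=O)[C:4](C)=[N+:9]=[N-:5]`, which is bonded to N9, with N5 at the end of the chain. The other molecule, ethene, `[CH2:7]=[CH2:2]`, has two hydrogens on each of its carbons, C7 and C2. The product side holds a single molecule, `CC(=O)[C@@:4]1(C)[N:9]=[N:5][CH2:2][CH2:7]1`. As drawn, from left to right, this step is a 1,3-dipolar cycloaddition of a diazo compound to an alkene. In the diazo compound N9 carries a formal positive charge and N5 a formal negative charge; the product carries neither. Two new bonds stand on the product side: C4-C7 forms between the diazo carbon and one ethene carbon, and N5-C2 forms between the terminal nitrogen and the other ethene carbon. C4-N9 drops to a single bond, and C7-C2 drops to a single bond. The product's five-membered ring consists of C4, N9, N5, C2 and C7. C4 is a stereocentre in the product, drawn in one configuration. For both reaction energies the reactant side's energy is taken off the product side's: a difference between the separate, relaxed molecules of the two sides; in this class two molecules become one; energies, geometries and harmonic frequencies alike come from B3LYP-D3(BJ)/def2-SVP, gas phase; each species counts as an ideal gas at 1 atm, 298.15 K. The electronic reaction energy of this step, -27.4 kcal/mol, becomes -10.2 kcal/mol in free energy: the correction amounts to +17.2 kcal/mol. The entropy term alone comes to +13.9 kcal/mol: the product is one molecule where two moved and turned freely, and that motion is now vibration; beside the entropy term stands +3.3 kcal/mol of zero-point energy and thermal enthalpy. Whatever the class, over 22,021 computed steps in which two molecules become one, the largest with 28 non-hydrogen atoms, the correction has a median of +18.1 kcal/mol, and four in five lie between +16.1 kcal/mol and +19.7 kcal/mol; for a similar step of a class not counted here: add 18.1 kcal/mol to its electronic reaction energy; margin 2.0 kcal/mol. That margin comes from the classes counted, most of them cycloadditions, and does not hold for every class: many steps that join two molecules add only about 15 kcal/mol. For the 719 steps counted in this class alone the correction has a median of +18.4 kcal/mol and spans +17.2 kcal/mol to +19.5 kcal/mol in four cases of five; this step's own correction lies at the lower end of that range. The reaction energy in free energy of a further step of this class is estimated by its electronic reaction energy plus 18.4 kcal/mol, the margin being 1.2 kcal/mol, that range's farthest reach from its median; such a margin covers the correction alone and says nothing of how accurate either reaction energy is. Here the rule by the count of molecules yields -9.3 kcal/mol and the calculation -10.2 kcal/mol: a gap of 0.9 kcal/mol, inside that rule's margin of 2.0 kcal/mol. By the class's rule the estimate is -27.4 kcal/mol plus 18.4 kcal/mol, or -9.0 kcal/mol: a gap of 1.2 kcal/mol to the computed -10.2 kcal/mol, inside that rule's margin of 1.2 kcal/mol; of the two the rule by the count of molecules lands nearer.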